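What barrier stands between the trifluoromethyl radical and this substrate? I write the step down as drawn: `c12cc(CCCC)c(cc1C(C)(C)CCC2(C)C)[C:8](c1ccc(cc1)C(O)=O)=[CH2:3].F[C:9](F)F>>C1(C)(CCC(c2cc(CCCC)c([C:8](c3ccc(C(=O)O)cc3)[CH2:3][C:9](F)(F)F)cc21)(C)C)C`. The change drawn is an attack of a carbon radical at the methylene end of a vinyl arene.

Now I read the atoms. C3 is the methylene carbon. C8 is its partner in the double bond. C8 carries two aryl rings. One ring holds a carboxylic acid group para to C8. The other holds a butyl group next to C8. That second ring is fused to a six-membered ring with four methyl groups. C9 is the radical carbon, and it bears three fluorines.

I count the changes. One bond forms: C3-C9. No bond breaks as drawn. C3-C8 becomes single. In the product, C8 carries the radical.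

I have two questions on the geometry. How close is C9 to C3 at the saddle point? And how does C3-C8 look there?

I begin with the drawn double bond, which comes out with a C3-C8 separation of 1.33 Å at the start of the path. The optimised transition state has C3-C9 measuring 2.56 Å at the saddle and a C3-C8 distance of 1.34 Å at the saddle. On the other side of the barrier I find a C3-C9 separation of 1.52 Å at the product end and a C3-C8 distance of 1.51 Å at the path's end.

I turn to energies. The geometries and energies were computed with a neural network potential named OrbMol v2. For everything below, gas-phase free energy (low modes after Grimme, at 298 K and 1 atm) is meant, counted from the complex of the two partners. This addition faces a barrier of 2.5 kcal/mol. Where does the step finish? The calculation yields a reaction energy that comes to -41.0 kcal/mol between the path's two minima. The start is one located arrangement of the partners, in one conformer, which need not be the lowest. The potential imitates ωB97M-V in def2-TZVPD.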